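Question: for the rearrangement `C[C:3](=O)[C:7](C)(C)[C@@H:6]1O[CH2:1]1>>C[C:3](=O)[CH2:1]O[CH:6]=[C:7](C)C`, how high is the barrier, how long are the bonds to the migrating carbon at the saddle point, and where on the path does that saddle point lie?

The forecaster could see the two drawn structures, the list of bonds that change, and the level and medium asked for. No energy, no length and no bond order of the calculation was available to it. The reactant `C[C:3](=O)[C:7](C)(C)[C@H:6]1[CH2:1]O1` carries an acetyl group on a quaternary carbon, C7, which also bears two methyl groups and is joined to C6. C6, the oxygen and the methylene carbon C1 make up a three-membered ring. In the product `C[C:3](=O)[CH2:1]O[CH:6]=[C:7](C)C` that ring is gone. C1-C3 forms. C7-C3 breaks. C6-C1 breaks. C7-C6 rises to a double bond. The oxygen stays bonded to both C1 and C6 and becomes the ether bridge of the product. C1, C3, C7 and C6 are the reacting atoms, and they form a ring of four atoms at the transition state.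

The forecaster reasoned that a reorganisation of sigma bonds around such a small cycle would have no favourable orbital pathway and should therefore be costly. It thought that the two methyl groups on C7 would cushion any positive or radical character arising as the acetyl group departs. The oxygen lone pairs were expected to help as the carbon-carbon bond of the small ring stretches. In the forecaster's view the acetyl group should migrate with greater ease than a plain alkyl group would, because its carbonyl could take up electron density in a bridging position. The forecaster concluded that breaking two carbon-carbon bonds in the same step with no outside assistance should still leave a high barrier. For the geometry, the forecaster pictured C3 bridging roughly midway between C7 and C1, with both contacts expected to be stretched beyond ordinary single bonds and the contact to C1 expected to be the longer of the two. The forecaster judged that the geometry overall would be balanced between reactant and product, and it guessed a central transition state.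

Now the calculation, beginning with the geometry around the migrating carbon. The bond that C3 gives up starts from a C7-C3 distance of 1.55 Å at the reactant end of the path, and in the optimised saddle point the same pair of atoms shows a C7-C3 distance of 1.88 Å at the transition state. The forecast of 2.00 Å for C7-C3 was 0.12 Å too long, which counts as a hit. The bond that C3 is making ends as a C1-C3 distance of 1.53 Å at the product end of the path, and the saddle point has a C1-C3 distance of 2.02 Å at the transition state. On this contact, the forecast of 2.15 Å for C1-C3 was 0.13 Å too long, which counts as a hit. The ring bond completes the set of lengths, going from a C6-C1 distance of 1.47 Å at the reactant end of the path to a C6-C1 distance of 1.85 Å at the transition state.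

How far has each bond come at that point? A convention is needed here: bond orders are Wiberg bond orders in the IAO basis and charges are IAO charges, at B3LYP-D3(BJ)/def2-SVP. By this measure, C1-C3 has covered 48% of the way to its product bond order at the transition state, and C7-C3 has covered 45% of the way to its product bond order. For the ring bond, C6-C1 has covered 68% of the way to its product bond order. The bond between C7 and C6 is found with a C7-C6 bond order of 1.20. Over the whole set, the three forming and breaking bonds have made 53% of their change in bond order on average, and the computed structure has a synchronicity of 0.86 at the transition state. As to the place of the saddle point on the path, the blind forecast that the transition state would be central holds: the saddle point is central.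

The charges on the two carbons of the former ring can be read in pairs. C6 carries 0.08 e on C6 at the reactant end of the path and 0.22 e on C6 at the transition state. C1 carries -0.07 e on C1 at the reactant end of the path and -0.19 e on C1 at the transition state.

What remains is the energy. For everything that concerns it, the level is ωB97M-V/def2-TZVP//B3LYP-D3(BJ)/def2-SVP in the gas phase and the energies are given in electronic energy, unless something else is named; a barrier is counted from the minimum at the reactant end of the path. The two ends of the path are separated by a reaction energy in electronic energy between the minima at the two ends of the path at ωB97M-V/def2-TZVP//B3LYP-D3(BJ)/def2-SVP in the gas phase that comes to -3.7 kcal/mol. The climb to the four-membered saddle point comes out as a barrier of 74.9 kcal/mol in electronic energy above the minimum at the reactant end of the path at ωB97M-V/def2-TZVP//B3LYP-D3(BJ)/def2-SVP in the gas phase. The blind forecast of 45.0 kcal/mol for the barrier in electronic energy above the minimum at the reactant end of the path at ωB97M-V/def2-TZVP//B3LYP-D3(BJ)/def2-SVP in the gas phase was 29.9 kcal/mol too low.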